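Study notes, one step, so I can come back to it. The drawn reaction: `N(/N=C/c1cc(ccc1F)F)C(=O)[C@@H:9]1NC(CC1)=O.C1(=O)[N:8](C(c2c1cccc2)=O)[O:1]>>C1C[C:9](C(N/N=C/c2cc(F)ccc2F)=O)NC1=O.C1([N:8]([OH:1])C(=O)c2ccccc21)=O`. The substrate has a five-membered lactam ring. C9 sits in that ring and carries the ring nitrogen, a ring methylene, H9 and the side-chain carbonyl, whose hydrazone chain ends in a difluorophenyl ring. The phthalimide oxyl has a five-membered imide ring fused to a benzene ring. Its ring nitrogen is N8, and O1 sits on N8 as the radical centre. On the right, H9-O1 forms and C9-H9 breaks, which leaves the radical centre on C9.

As drawn, the step is a hydrogen atom transfer to the phthalimide N-oxyl radical.

The forecaster had the structures, the bonds that change, the method and the questions, but no number. The forecaster reasoned that the lone pair on the ring nitrogen would donate into the developing radical at C9. It reasoned that the adjacent carbonyl would accept and delocalise that radical, and that C9-H9 should be weakened considerably. The forecaster thought the new oxygen-hydrogen bond would be fairly strong because the electron-poor imide should make the oxyl a reactive abstractor. Full stabilisation of the radical should need planarisation at C9. The forecaster expected that to develop only partly at the saddle point, and it concluded that a real intrinsic barrier should remain. Loss of zero-point energy should lower the barrier slightly, while tightening of the soft modes should raise the free energy somewhat. The forecaster pictured a near-linear transfer close to central. It reasoned that a bond to oxygen should be intrinsically shorter than one to carbon at equal bond order, and it expected H9-O1 to be the shorter of the two at the saddle point.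

Now the calculation. Gas-phase free energy (298 K, 1 atm, low modes treated after Grimme) is meant, measured from the complex of both partners. Both energies and geometries stem from a neural network potential named OrbMol v2. The potential approximates ωB97M-V with def2-TZVPD. Electronic energies were corrected by a small network trained on like steps at the potential's target DFT level.

For this step the computation returns a 16.7 kcal/mol barrier; the blind forecast of 12.0 kcal/mol for the barrier lies 4.7 kcal/mol under the calculated value. The same step comes with an energy change of -2.6 kcal/mol between the path's two minima, the products staying together as one complex. The barrier is counted from one arrangement and conformer of the partners, and a lower one is not ruled out.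

Then the geometry. Beside the two transferring bonds, the computed structures have an N8-O1 distance of 1.25 Å at the reactant end, N8-O1 at 1.32 Å at the saddle point and N8-O1 at 1.37 Å at the path's product end. On the carbon side the optimised structures show a C9-H9 length of 1.10 Å at the reactant end and C9-H9 at 1.28 Å at the saddle point. The guess of 1.29 Å for C9-H9 is 0.01 Å longer than the calculated value. On the oxygen side the computed structures show H9-O1 measuring 0.98 Å at the product end of the path and H9-O1 at 1.29 Å at the saddle point. The guess of 1.25 Å for H9-O1 is 0.04 Å shorter than the calculated value. The thermal terms stem from the potential without the correction.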